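Which groups sit on the reacting atoms, and what has to be known about them? The structures as drawn give the first answer: `CN1CC[N:8]([C@@H]2CCCC[C@H]2OC(=O)C)CC1.C(=C)[CH2:1][Br:2]>>O(C(C)=O)[C@@H]1CCCC[C@H]1[N+:8]1([CH2:1]C=C)CCN(C)CC1.[Br-:2]`

The nitrogen N8 is tertiary: it sits in a ring that holds a second, methylated nitrogen, and it carries a cyclohexane carbon. The neighbouring carbon of that cyclohexane ring bears the ester group through oxygen. C1 is a methylene carbon bonded to a vinyl group and to Br2.

In kind, the step is a displacement of halide from an alkyl halide by a tertiary amine. N8-C1 forms and C1-Br2 breaks. In the product N8 carries a formal positive charge, and Br2 is a bromide anion.

What can be expected from the structures alone? The forecaster reasoned that two neutral partners would become a charge-separated pair. It thought that only the attraction between the ammonium centre and the departing bromide would ease that separation. It expected the vinyl group to lower the barrier and to allow a somewhat more open transition state. It also expected bromide to help as a good leaving group. Against this, the forecaster judged that the groups around N8 would raise the barrier and keep the forming bond relatively long. The breaking bond should be stretched past its reactant length, and the forming bond should stay clearly longer than in the product.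

How long are the two bonds away from the saddle point? The reactant has C1-Br2 measuring 1.96 Å in the path's first minimum, and the product has N8-C1 of length 1.53 Å at the product end. What of the saddle point itself? The calculation finds 1.98 Å for N8-C1 and 2.60 Å for C1-Br2 at the transition state. Concerning the forming bond, the guess of 2.12 Å for N8-C1 came out 0.14 Å too long. The forecast of 2.50 Å for C1-Br2 proved 0.10 Å too short.

What do the bond orders add to these lengths? GFN2-xTB provided charges and Wiberg bond orders. The two bonds carry a bond order of 0.37 for N8-C1 at the transition state and a bond order of 0.42 for C1-Br2. How straight is the arrangement about C1? The computed structure has N8-C1-Br2 at 163° at the transition state. And which way does charge move between the partners? The substrate has given up charge at the saddle point, and the allyl bromide has taken up charge at the transition state.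

Only now can the energy be asked for. Barriers start from the two partners' complex, as gas-phase electronic energy, if nothing else is said. The origin of both energies and geometries is a neural network potential, OrbMol v2. How high is the step? The reactants face a 26.0 kcal/mol barrier. The blind guess of 19.0 kcal/mol for the barrier ended up 7.0 kcal/mol too low. A single starting conformer underlies the barrier. The potential imitates ωB97M-V in def2-TZVPD.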